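A first look at the structures meets this step: `FC(F)(F)Oc1cn[c:3]([N:7]=[N+:4]=[N-:1])[n:5]c1>>FC(F)(F)Oc1cn[c:3]2[n:7][n:4][n:1][n:5]2c1`. The forecaster thought at once that the azide chain would need only to rotate for N1 to point toward N5. In the drawing the chain runs from C3 through N7 and N4 to N1, and N5 is the ring atom joined to C3. On the right side N1 is bonded to N5, and a five-membered ring of C3, N7, N4, N1 and N5 stands fused to the six-membered ring. The trifluoromethoxy group stays on the six-membered ring throughout. One bond forms, N5-N1, and none breaks. The step drawn here, read from left to right, is an azide-tetrazole ring closure.

The forecaster reasoned that the short chain would be preorganized after that rotation, and that the closure would be a six-electron pericyclic-type event. It reasoned that N5 would offer its lone pair to N1 as the azide bent. The forecaster judged that the trifluoromethoxy group and the second ring nitrogen would both make N5 a weaker donor. The forecaster concluded that the barrier would sit toward the upper end of what such closures cost. A small rotational cost should be folded in as well, the forecaster thought, since the lowest reactant conformer was expected to have the azide turned away from N5; that was a mistake, as the two ring nitrogens are equivalent and an azide turned away from one already faces the other. At the saddle point the azide should have bent, with N1 drawn close to N5 and the cumulene character only partly lost. The forecaster inferred that the forming bond would be advanced in geometry yet short of its final length. It concluded that the transition state would stand in the middle of the path, and that one value could be named for the barrier and one for the N5-N1 length.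

The calculation's account starts at the saddle point, which has a single imaginary frequency of 322i cm-1, and the path runs in one stage. Now the forming bond. The optimised structure has an N5-N1 distance of 1.92 Å at the transition state. The forecast of 1.95 Å for N5-N1 came out 0.03 Å too long, which counts as a hit. At the other end of the closure stands an N5-N1 distance of 1.35 Å at the product end of the path.

Next, how far the bonds have come. For that question, by bond order is meant the Wiberg bond order in the IAO basis, by charge the IAO charge, at B3LYP-D3(BJ)/def2-SVP. The saddle point shows a bond order of 0.49 for N5-N1 at the transition state, beside a bond order of 1.23 for C3-N7 and a bond order of 2.07 for N4-N1. N5-N1 stands at 40% of its change in bond order. The blind forecast that the transition state would be central holds: this is a central transition state.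

Charges on the two joining atoms belong to the same stretch of the path. The ring atom carries a charge of -0.32 e on N5 at the reactant end of the path and then a charge of -0.19 e on N5 at the transition state. For the azide end, the values are a charge of -0.11 e on N1 at the reactant end of the path and then a charge of -0.05 e on N1 at the transition state.

That leaves the energies. The level is ωB97M-V/def2-TZVP//B3LYP-D3(BJ)/def2-SVP in the gas phase and the energies are given in electronic energy, unless something else is named; a barrier is counted from the reactant at its lowest located minimum. Comparing the two sides, the calculation arrives at a reaction energy in electronic energy between the separate, relaxed molecules of the two sides at ωB97M-V/def2-TZVP//B3LYP-D3(BJ)/def2-SVP in the gas phase that comes to 3.1 kcal/mol. The climb to the saddle point comes out as a 25.0 kcal/mol barrier in electronic energy above the reactant at its lowest located minimum at ωB97M-V/def2-TZVP//B3LYP-D3(BJ)/def2-SVP in the gas phase. The blind forecast of 21.0 kcal/mol for the barrier in electronic energy above the reactant at its lowest located minimum at ωB97M-V/def2-TZVP//B3LYP-D3(BJ)/def2-SVP in the gas phase came out 4.0 kcal/mol too low.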